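Student: In `[H]/N=[C:6](\N)[CH2:5][CH:4]=[O:7].[OH2:1]>>[H]/N=[C:6](\N)[CH:4]([OH:7])[CH2:5][OH:1]`, C4-C6, C5-O1 and O7-H1 have to be made and C5-C6 and O1-H1 have to be broken: what does this step look like, and what do I allow for on its barrier?

Tutor: This step is classed by the bonds that change in it: a carbon-carbon bond forms, a carbon-oxygen bond forms, a hydrogen-oxygen bond forms, a carbon-carbon bond breaks, a hydrogen-oxygen bond breaks and a carbon-oxygen double bond becomes a single bond; the other members are steps that start from two molecules, taken from a public data set and computed anew, that share this pattern. For the class it counts which bonds change and which of them share an atom, nothing else in the molecules; no member has more than 10 non-hydrogen atoms. Start with the larger partner, a chain of three carbons. C4 is an aldehyde carbon, bearing one hydrogen and a double bond to O7. C5 is the methylene between C4 and C6. C6 is an amidine carbon, bonded to C5, to an imine nitrogen and to an amino nitrogen. The other partner is water, whose O1 carries H1. On the carbon frame, C5-C6 breaks and C4-C6 forms, which moves the amidine carbon from C5 onto C4. C5-O1 forms, joining the water oxygen to the methylene carbon. H1 passes from O1 to O7: O1-H1 breaks, O7-H1 forms, and C4-O7 drops to a single bond. At the saddle point the reacting atoms form a ring of six atoms. In the product, C4 bears its hydrogen, a hydroxyl group made of O7 and the former H1, C5 and the amidine carbon C6, while C5 bears two hydrogens and the hydroxyl oxygen O1.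

Gas phase, electronic energies, barriers from the separated molecules; the geometries come from B3LYP-D3(BJ)/def2-SVP. 65.8 kcal/mol at M06-2X/def2-TZVP, 65.6 kcal/mol at ωB97M-V/def2-TZVP: this step's barrier moves by -0.2 kcal/mol between the two. Of its class 33 steps are computed alike: for them that move has a median of -0.2 kcal/mol, and eight of ten lie between -0.8 kcal/mol and +0.6 kcal/mol: this step lies inside that span. A small median move, -0.2 kcal/mol: the allowance is what to mind; what carries over to a next step computed alike is the barrier at M06-2X/def2-TZVP plus the class's median, with an allowance of 0.8 kcal/mol, as an estimate of the barrier at ωB97M-V/def2-TZVP: the sum lay that near in eight of ten or more of the steps counted. With nothing added this step's barriers at M06-2X/def2-TZVP and at ωB97M-V/def2-TZVP lie 0.2 kcal/mol apart; once the median is added the distance is 0.0 kcal/mol (the sum: 65.6 kcal/mol): within the allowance. The 33 steps counted include this step.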